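The reaction as drawn is `O=[c:2]1[o:4][n:5][c:9](-[c:6]2ccc(-c3cccnc3)nc2)[o:8]1>>O=[C:2]=[O:4].c1cncc(-c2cc[c:6]([N:5]=[C:9]=[O:8])cn2)c1`. As drawn, from left to right, this step is a loss of carbon dioxide from a dioxazolone to an isocyanate (the Lossen type).

What sits on the reacting atoms? The reactant `O=[c:2]1[o:4][n:5][c:9](-[c:6]2ccc(-c3cccnc3)nc2)[o:8]1` holds a five-membered ring made of C2, O4, N5, C9 and O8. C2 stands between the two ring oxygens, O4 and O8, and carries a carbonyl oxygen outside the ring. N5 is joined to O4 on one side and to C9 on the other. C9 closes the ring through O8 and carries the pyridine ring through C6.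

What is C6? It is a carbon of that pyridine ring, and each of its two ring neighbours bears a hydrogen. One of these neighbours separates C6 from the ring nitrogen. The ring carbon opposite C6 carries a second pyridine ring. Neither pyridine nitrogen bears a label, and no bond of the second pyridine ring stands among those that change.

Which bonds break? There are three. N5-O4 breaks, which opens the five-membered ring at the nitrogen. C2-O8 breaks, which cuts C2 off from the other ring oxygen. C6-C9 breaks, which takes the pyridine ring off C9.

What is new in the products? One bond forms: C6-N5, which puts the nitrogen directly on the pyridine ring. In `[O:8]=[C:9]=[N:5][c:6]1ccc(-c2cccnc2)nc1`, C9-O8 rises to a double bond, and C9 stands between N5 and O8 as the isocyanate group. In `O=[C:2]=[O:4]`, O4-C2 rises to a double bond, and C2 bears its two oxygens as a free molecule.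

Gas phase, electronic energies, barriers from the reactant at its lowest located minimum; the geometries come from B3LYP-D3(BJ)/def2-SVP. +2.7 kcal/mol: by so much this step's barrier moves from B3LYP-D3(BJ)/def2-SVP, 41.9 kcal/mol, to ωB97M-V/def2-TZVP, 44.6 kcal/mol. The class's own record, 132 steps computed alike: a median move of +3.4 kcal/mol, eight of ten from +2.7 kcal/mol to +4.7 kcal/mol: this step lies at the lower edge of that span. What to allow for on a next step of this class computed alike: 1.3 kcal/mol around the barrier at B3LYP-D3(BJ)/def2-SVP with the class's median added, as in eight of ten or more of these steps. Tried on this step: 45.3 kcal/mol expected, 44.6 kcal/mol found at ωB97M-V/def2-TZVP: off by 0.7 kcal/mol, inside the allowance.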